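Same ring, same two atoms, ends swapped: that is the thought that comes at once on seeing `COC(=O)Oc1cccc[c:3]1[N+:4]#[C-:5]>>COC(=O)Oc1cccc[c:3]1[C:5]#[N:4]`. As drawn, from left to right, this step is a rearrangement of an isocyanide to a nitrile. Read off the drawing, C3 is the ring carbon that carries N4, and N4 is triple-bonded to the terminal C5, with a formal plus on N4 and a formal minus on C5. Next to C3 on the ring sits the methyl carbonate group, joined through oxygen. On the right of the arrow C3 carries C5 and N4 is the terminal atom. So C3-C5 forms, C3-N4 breaks, and the two atoms of the cyano unit stay joined to each other. Three questions matter to anyone planning with this molecule: how high the climb is, how long the two bonds are at the saddle point, and where that saddle point sits on the path.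

The forecaster pictured the cyanide unit swinging around on the ring carbon. It reasoned that the aryl group would slide across the triple bond through a roughly triangular arrangement, with C3 partly bonded to both N4 and C5. The forecaster reasoned that the ring should make this shift easier than an alkyl group would, by delocalising charge at C3. It thought the ortho carbonate might ease the climb a little further. At the saddle point the forecaster expected something close to symmetric, a bridge with the two distances similar. C3-N4 should be stretched well beyond its reactant value, and C3-C5 should still be long. The forecaster concluded that the reaction should release energy and that the transition state should sit roughly midway, central on the path.

What follows is electronic energy with zero-point energy at ωB97X-D/def2-TZVP on geometries from B3LYP-D3(BJ)/def2-SVP in the gas phase wherever nothing else is named, with each barrier counted from the minimum at the reactant end of the path. For the climb out of the isocyanide the calculation gives a barrier of 37.1 kcal/mol in electronic energy with zero-point energy above the minimum at the reactant end of the path at ωB97X-D/def2-TZVP//B3LYP-D3(BJ)/def2-SVP in the gas phase. The blind forecast of 37.0 kcal/mol for the barrier in electronic energy with zero-point energy above the minimum at the reactant end of the path at ωB97X-D/def2-TZVP//B3LYP-D3(BJ)/def2-SVP in the gas phase lies 0.1 kcal/mol under the calculated value and counts as a hit. Across the whole step the calculation then has a reaction energy in electronic energy with zero-point energy between the minima at the two ends of the path at ωB97X-D/def2-TZVP//B3LYP-D3(BJ)/def2-SVP in the gas phase that comes to -20.6 kcal/mol.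

Now the two bonds, one at a time, in the plain terms of how far apart the atoms stand. For the breaking bond the optimised structures have a C3-N4 distance of 1.38 Å at the reactant end of the path, then a C3-N4 distance of 1.78 Å at the transition state. The forecast of 1.85 Å for C3-N4 is 0.07 Å longer than the calculated value and counts as a hit. The forming bond comes next, with a C3-C5 distance of 1.62 Å. The forecast of 1.95 Å for C3-C5 is 0.33 Å longer than the calculated value. At the end of the step stands a C3-C5 distance of 1.43 Å at the product end of the path.

Distances are one half of the story for a chemist, and the amount of bonding is the other. By bond order is meant the Wiberg bond order in the IAO basis, by charge the IAO charge, at B3LYP-D3(BJ)/def2-SVP. Read that way, the computed structure has C3-C5 with a bond order of 0.71 at the transition state and C3-N4 with a bond order of 0.45. C3-C5 stands at 64% of its change in bond order, and C3-N4 stands at 59% of its change in bond order. On average the two forming and breaking bonds stand at 62% of their change in bond order. Along the path the bonds change in one stage. The blind forecast that the transition state would be central does not hold: this is a late transition state.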